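Two bonds have to be made in `FC(F)(F)[C:6]#[N+:3][O-:2].N#CC[N:4]=[CH2:5]>>N#CC[N:4]1[C:6](C(F)(F)F)=[N:3][O:2][CH2:5]1`: C6-N4 and O2-C5. No atom leaves either molecule.

The step drawn here, read from left to right, is a 1,3-dipolar cycloaddition of a nitrile oxide to an imine.

What does the nitrile oxide bring? It is `FC(F)(F)[C:6]#[N+:3][O-:2]`. C6, N3 and O2 stand in a row, with C6 triple-bonded to N3 and O2 joined to N3 by a single bond. N3 carries the formal positive charge and O2 the formal negative charge. Beyond N3, the one substituent on C6 is a trifluoromethyl group.

What does the imine bring? It is `N#CC[N:4]=[CH2:5]`. C5 is a methylene end, double-bonded to N4. N4 carries a cyanomethyl group, a methylene carbon that bears a cyano group. This cyano group lies outside the reacting atoms, and none of its bonds appears among those that change.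

Which end of the imine meets which end of the nitrile oxide? The drawing pairs N4 with C6 and C5 with O2. The nitrogen of the imine thus meets the carbon of the nitrile oxide, and the methylene end meets the oxygen. No hydrogen moves from one atom to another.

What becomes of the multiple bonds? C6-N3 drops to a double bond. N4-C5 drops to a single bond.

What is new in the product, `N#CC[N:4]1[CH2:5][O:2][N:3]=[C:6]1C(F)(F)F`? It has a ring of five atoms, closed by C6-N4 and O2-C5. C6 now bears the trifluoromethyl group, N4 and a double bond to N3. N4 is a neutral ring nitrogen that keeps the cyanomethyl group, and C5 is a methylene group between N4 and O2. The formal charges on N3 and O2 are gone.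

B3LYP-D3(BJ)/def2-SVP for energies, geometries and harmonic frequencies alike, ideal gases at 298.15 K and 1 atm each; in this class two molecules meet at the saddle point, and barriers count from the separated molecules. The Gibbs free energy of activation is the electronic barrier plus the changes in zero-point energy and thermal enthalpy, plus the entropy term, which is minus the temperature times the change in entropy. The barrier goes from 6.5 kcal/mol in electronic energy to 20.1 kcal/mol in free energy: by +13.6 kcal/mol. Two molecules become one unit at the saddle point, so free motion turns into vibration: the entropy term alone comes to +13.4 kcal/mol. Four in five of 57 counted reactions of the class show a correction from +11.7 kcal/mol to +14.5 kcal/mol, median +13.4 kcal/mol; here it lies inside that range. Adding 13.4 kcal/mol to the electronic barrier of each of these reactions gave the one in free energy to within 1.7 kcal/mol in at least four cases in five: the margin to keep. Here: 19.9 kcal/mol by the sum, 20.1 kcal/mol by the calculation: 0.2 kcal/mol apart, inside the margin.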